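Let us put the reaction up, `Cl[C:6]#[N+:5][O-:8].COc1ccc(C[C:2]#[CH:3])cc1>>COc1ccc(C[c:2]2[o:8][n:5][c:6](Cl)[cH:3]2)cc1`, and name the bonds: C6-C3 and O8-C2 have to be made. No bond has to break outright. C6-N5 and C3-C2 are triple bonds on the left of the drawing and ring bonds on the right, and N5-O8 keeps its two atoms joined. The new ring has five atoms: C2, O8, N5, C6 and C3.

Now we write the second reaction beneath it, `[CH:6]#[N+:5][O-:8].COc1ccc(C[C:2]#[CH:3])cc1>>COc1ccc(C[c:2]2[o:8][n:5][cH:6][cH:3]2)cc1`. The partner `[CH:3]#[C:2]Cc1ccc(OC)cc1` is the same in both: C3 carries a hydrogen, and C2 carries a methylene group joined to a benzene ring with a methoxy group on it. The other partner is where we make our one change. In `[O-:8][N+:5]#[C:6]Cl` chlorine stands on C6, and in `[CH:6]#[N+:5][O-:8]` hydrogen stands there. C6 is one of the atoms that gets a new bond, C6-C3. The group sits directly on a reacting atom.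

What does this one swap do to the barrier? What happens to the making of C6-C3 and O8-C2 at the transition state? And where does each reaction end?

We take the barrier to begin with, and we agree on how to count: barriers are counted from the separated molecules; unless something else is named they are given in electronic energy, in the gas phase, at ωB97M-V/def2-TZVP//B3LYP-D3(BJ)/def2-SVP. In the calculation, going from the hydrogen member to the chloro member lowers the barrier in electronic energy above the separated molecules at ωB97M-V/def2-TZVP//B3LYP-D3(BJ)/def2-SVP in the gas phase by 5.5 kcal/mol, from 15.3 kcal/mol to 9.8 kcal/mol.

Let us look at the transition state of each member. One definition goes on the board here: by bond order is meant the Wiberg bond order in the IAO basis, at B3LYP-D3(BJ)/def2-SVP. The group stands on C6. The bond to ask about is C6-C3, and then O8-C2. How much of its change in bond order has each made in the chloro member and in the hydrogen member, and how evenly do the two move? Setting the members side by side, the two members are about the same in the mean share of their change in bond order that the two forming bonds have made, the share of its change in bond order that C6-C3 has made, the share of its change in bond order that O8-C2 has made and the synchronicity, all at the transition state.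

Where on the path does each saddle point stand? In the optimised structures, the transition state is early in both members.

We turn to the end of the step, the closed ring with chlorine or hydrogen on C6. For these two products, the reaction energy in electronic energy between the separate, relaxed molecules of the two sides at ωB97M-V/def2-TZVP//B3LYP-D3(BJ)/def2-SVP in the gas phase for the chloro member, -98.2 kcal/mol, is lower than that for the hydrogen member, -87.1 kcal/mol.

The same pair of barriers can be read once again at the geometry's own level, and there the barrier in electronic energy above the separated molecules at B3LYP-D3(BJ)/def2-SVP in the gas phase for the hydrogen member, 11.1 kcal/mol, is higher than that for the chloro member, 5.3 kcal/mol.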